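Bonds to make and break, read off `COC(=O)[C:9](/[CH:6]=[N:5]/C[Si](C)(C)C)=[N+:4]=[N-:7]>>COC(=O)[c:9]1[cH:6][n:5](C[Si](C)(C)C)[n:7][n:4]1`: N5-N7 is the one new bond, and no bond breaks. As drawn, from left to right, this step is a ring closure of an alpha-diazoimine to a 1,2,3-triazole. Left side, one open-chain molecule, and the reacting atoms form a chain of five: N5, C6, C9, N4, N7. C9 carries the diazo group and a methyl ester group. N4 is the inner diazo nitrogen, with the formal positive charge; N7 is the terminal one, with the formal negative charge. C6 bears one hydrogen and is double-bonded to N5, the imine nitrogen. N5 also carries a trimethylsilylmethyl group, attached through its methylene carbon. Joining the two ends of that chain, N5 to N7, closes the ring. Right side, a five-membered triazole ring with an ester group on one carbon, a trimethylsilylmethyl group on one nitrogen, and no formal charges anywhere. In one Kekulé drawing of that ring, N5-C6 and C9-N4 drop to single bonds and C6-C9 rises to a double bond. The geometries come from B3LYP-D3(BJ)/def2-SVP and stay the same at both levels; reaction energies are differences between the reactant and the product, each at its lowest located minimum; the energies are electronic, in the gas phase. This step's reaction energy reads -20.4 kcal/mol at M06-2X/def2-TZVP and -23.0 kcal/mol at ωB97M-V/def2-TZVP; the shift is -2.6 kcal/mol. In this class, with 92 steps counted, the shift has a median of -2.4 kcal/mol, eight of ten from -2.9 kcal/mol to -1.8 kcal/mol; this step is among those counted and lies inside that span. On a further step of the class, its reaction energy at M06-2X/def2-TZVP less 2.4 kcal/mol stands for the one at ωB97M-V/def2-TZVP, with a margin of 0.6 kcal/mol, that span's farthest reach from its median; it is the shift's spread that the margin measures: how near either level comes to the true value is another matter. For this step the rule yields -20.4 kcal/mol less 2.4 kcal/mol, that is -22.8 kcal/mol, against -23.0 kcal/mol at ωB97M-V/def2-TZVP; the difference, 0.2 kcal/mol, is inside the margin.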